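`c1cc(C[C:5](Cc2ccoc2)=[O+:2][O-:7])co1.[OH2:4]`

Two methylene groups sit on C5, the central carbon of `c1cc(C[C:5](Cc2ccoc2)=[O+:2][O-:7])co1`, and each of them carries a furan ring. Each ring is five-membered, with four carbons and one oxygen, and its methylene group is attached at a ring carbon whose two ring neighbours are both carbons. The two arms on C5 are identical as drawn, and C5 bears no hydrogen. The remaining bond of C5 is a drawn double bond to O2, which has a formal positive charge and is joined to the terminal O7, which has a formal negative charge. The partner is water, `[OH2:4]`, with O4 as its oxygen, H4 as its named hydrogen and a second hydrogen that bears no label. The reaction as drawn is `c1cc(C[C:5](Cc2ccoc2)=[O+:2][O-:7])co1.[OH2:4]>>c1cc(C[C:5](Cc2ccoc2)([O:2][OH:7])[OH:4])co1`. As drawn, from left to right, this step is a gas-phase addition of the O-H bond of a single water or alcohol molecule across a carbonyl oxide.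

On the left of the arrow C5 has three neighbours; on the right it has four. Two bonds form: C5-O4 joins the water oxygen to the central carbon, and O7-H4 places a hydrogen on the terminal oxygen. One bond breaks: O4-H4, a bond of the water molecule itself. C5-O2 drops to a single bond. The three atoms C5, O2 and O7 make up a chain; O4 adds at one end of it and H4 at the other, in the same step, and O2, in the middle, takes on no new partner. The product, `[OH:7][O:2][C:5]([OH:4])(Cc1ccoc1)Cc1ccoc1`, has four singly bonded groups on C5: the two methylene groups, a hydroxy group built on O4, which keeps the unnamed hydrogen of the water, and a hydroperoxy group, in which O2 is joined to C5 and to O7, and O7 carries the former H4. O2 and O7 are drawn neutral in the product, and the formal charges of the left side are gone. The methylene carbons stand next to C5 on both sides of the arrow, and the furan rings keep their drawn bonds throughout.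

A bond's progress is the share made of its change in Wiberg bond order from end to end of the path; the energies, electronic, in the gas phase, at B3LYP-D3(BJ)/def2-SVP, count from the complex of the two partners. 7.5 kcal/mol up to the saddle point, -30.9 kcal/mol from end to end of the path. The saddle point in numbers: C5-O4 1.99 Å (bond order 0.35), O7-H4 1.43 Å (bond order 0.30) and O4-H4 1.10 Å (bond order 0.59). At the saddle point the three forming and breaking bonds have come 29% of their way on the mean; its class, 79 steps computed alike, has a median of 27%, with eight of ten from 20% to 32%: this step lies inside that span. Cut in two at their median reaction energy, -31.0 kcal/mol, these steps part so: the more downhill half has its saddle points at a median of 23%, the other half at 29%: in this class the bonds have come less far at the saddle points of the more downhill steps; this step is of the less downhill half. Over 167 classes computed alike the classes' saddle points lie at a median of 26% in the most downhill third of the classes, by their median reaction energies (-107.9 kcal/mol to -35.0 kcal/mol), of 39% in the middle third and of 51% in the third at the uphill end (-7.8 kcal/mol to +38.4 kcal/mol); this step's class, at -31.0 kcal/mol, stands in the middle third; for related steps textbooks know this direction, the more downhill the earlier the saddle point, as the Hammond postulate. Eight of ten or more of the steps of this step's class keep within 7 points of its median; allow for as much on a next step of the class; less far the more downhill that next step is.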